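`C[CH:3]([N:6]=[C:1]=O)[NH:2]O`

On one carbon, C3, the reactant carries a methyl group, a hydrogen and two nitrogens: `C[CH:3]([N:6]=[C:1]=O)[NH:2]O>>C/[CH:3]=[N:6]\[C:1](=O)[NH:2]O`. The steps of one class all share one pattern of changing bonds between the same elements; in this step a carbon-nitrogen bond forms, a carbon-nitrogen bond breaks, a carbon-nitrogen single bond becomes a double bond and a carbon-nitrogen double bond becomes a single bond; the members are steps that start from one molecule, taken from a public data set and computed anew. For the class it counts which bonds change and which of them share an atom, nothing else in the molecule; no member has more than 10 non-hydrogen atoms.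

What is the reactant? It is an open chain with two nitrogen groups on C3, and the four groups on that carbon all differ. One nitrogen, N6, belongs to an isocyanate group: it is double-bonded to C1, and C1 has only one other neighbour, an oxygen, also joined by a double bond. The other nitrogen, N2, belongs to a hydroxyamino group and bears one hydrogen and the hydroxy group.

Which bonds change? The hydroxyamino group changes carbon: N2-C1 forms and C3-N2 breaks in the same step. N6-C1 drops to a single bond, and C3-N6 rises to a double bond. At the saddle point the reacting atoms N2, C1, N6 and C3 form a ring of four atoms.

What is new in the product? It is again an open chain, now with an imine between C3 and N6 and a urea-type carbonyl at C1, which bears both N2 and N6.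

Both barriers are electronic energies in the gas phase, counted from the minimum at the reactant end of the path, on geometries from B3LYP-D3(BJ)/def2-SVP. 44.5 kcal/mol at M06-2X/def2-TZVP, 42.1 kcal/mol at ωB97M-V/def2-TZVP: this step's barrier moves by -2.4 kcal/mol between the two. Of its class 116 steps are computed alike: for them that move has a median of -1.6 kcal/mol, and eight of ten lie between -2.4 kcal/mol and -0.6 kcal/mol: this step lies at the lower edge of that span. A next step of this class computed alike: its barrier at M06-2X/def2-TZVP plus the class's median, give or take 1.0 kcal/mol, is what to expect at ωB97M-V/def2-TZVP: it held in eight of ten or more of these steps. On this step itself the barrier at M06-2X/def2-TZVP lies 2.4 kcal/mol from the one at ωB97M-V/def2-TZVP; the median added brings it to 42.9 kcal/mol, 0.8 kcal/mol away: within the allowance. This step is one of the 116 steps counted.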